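Take the step as drawn, `[CH:4]#[N+:6][CH2-:3].C/[CH:1]=[CH:7]/[N+](=O)[O-]>>C[C@H:1]1[CH:4]=[N:6][CH2:3][C@@H:7]1[N+](=O)[O-]`, and look at which groups sit on the reacting atoms. As drawn, from left to right, this step is a 1,3-dipolar cycloaddition of a nitrile ylide to an alkene. What does the first molecule bring? The ylide, `[CH:4]#[N+:6][CH2-:3]`, is a chain of three heavy atoms. C4 bears one hydrogen and a triple bond to N6, N6 bears a formal positive charge, and C3 is a methylene end with a formal negative charge. What about its partner? In the alkene, `C/[CH:1]=[CH:7]/[N+](=O)[O-]`, C1 bears a methyl group and C7 bears a nitro group. Each of these two carbons also bears one hydrogen, and you can see that the methyl and nitro groups are drawn trans across the double bond.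

Now, which atoms meet? Look at the ends of the ylide and the two carbons of the alkene. The bond C4-C1 forms, and the bond C3-C7 forms, so two bonds form, one at each end of the ylide. The methyl-bearing carbon goes to the carbon with the hydrogen, and the nitro-bearing carbon goes to the methylene end. C1-C7 drops to a single bond. The methyl and nitro groups themselves take part in no bond change.

And what is new in the product, `C[C@H:1]1[CH:4]=[N:6][CH2:3][C@@H:7]1[N+](=O)[O-]`? You now have a five-membered ring with one nitrogen in it and a carbon-nitrogen double bond between C4 and N6. The formal charges on N6 and C3 are gone. C1 now bears the methyl group, a hydrogen and two ring bonds, and C7 bears the nitro group, a hydrogen and two ring bonds.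

Counted from the complex of the two partners: electronic energies, gas phase, geometries from B3LYP-D3(BJ)/def2-SVP throughout. A complex of the two molecules lies 7.1 kcal/mol below them at B3LYP-D3(BJ)/def2-SVP, and the saddle point 2.4 kcal/mol below them: counted from the separated molecules the barrier would be negative, so the barriers here count from the complex. One caution: in a basis of this size each partner borrows the other's basis functions once the two are close, which lowers the complex and the transition state by a few kcal/mol against the separated molecules (basis-set superposition). From B3LYP-D3(BJ)/def2-SVP to ωB97M-V/def2-TZVP this step's barrier goes from 4.7 kcal/mol to 6.4 kcal/mol: by +1.7 kcal/mol. Eight of ten of the 193 steps of its class computed alike show a move between +0.5 kcal/mol and +1.9 kcal/mol, with a median of +1.3 kcal/mol: this step lies inside that span. What to allow for on a next step of this class computed alike: 0.8 kcal/mol around the barrier at B3LYP-D3(BJ)/def2-SVP with the class's median added, as in eight of ten or more of these steps. This step's own sum, 6.0 kcal/mol, misses its barrier at ωB97M-V/def2-TZVP by 0.4 kcal/mol: within the allowance; taken as it is, the barrier at B3LYP-D3(BJ)/def2-SVP misses that at ωB97M-V/def2-TZVP by 1.7 kcal/mol; this step is itself among the 193 steps counted.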